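`[CH2:2]=[N+:4]=[N-:9].C[C:7]#[C:8]c1ccc([N+](=O)[O-])cc1`

What happens, bond by bond, when this diazo compound meets this alkyne, and how high is the climb on the way?

Let us start with the ring of five atoms in which the bonds change: C2, N4 and N9 from one molecule, C7 and C8 from the other. Here is the whole reaction as drawn, with those labels on the atoms: `[CH2:2]=[N+:4]=[N-:9].C[C:7]#[C:8]c1ccc([N+](=O)[O-])cc1>>C[C:7]1=[C:8](c2ccc([N+](=O)[O-])cc2)[N:9]=[N:4][CH2:2]1`. The step drawn here, read from left to right, is a 1,3-dipolar cycloaddition of a diazo compound to an alkyne.

Read the left side slowly. In `[CH2:2]=[N+:4]=[N-:9]` the carbon C2 is doubly bonded to N4, which carries the formal positive charge, and N4 is bonded to N9, which carries the formal negative charge. In `C[C:7]#[C:8]c1ccc([N+](=O)[O-])cc1` C7 and C8 are joined by a triple bond; C7 bears a methyl group, and C8 bears a benzene ring with a nitro group opposite the point of attachment.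

Now the right side. In `C[C:7]1=[C:8](c2ccc([N+](=O)[O-])cc2)[N:9]=[N:4][CH2:2]1` the five atoms stand in one ring, and the methyl group and the nitrophenyl ring are still on C7 and C8. In the ring, C2 stands between N4 and C7, and N9 stands between N4 and C8. Two bonds form: C2-C7 and N9-C8. C2-N4 drops to a single bond. C7-C8 is drawn triple on the left and double on the right.

Two bonds, then, and we follow them along the path. For every number that comes, here the level is B3LYP-D3(BJ)/def2-SVP in the gas phase, energies are told in electronic energy and a barrier is measured from the complex of the two partners, save where something else is named. For the bonds, the bond orders are of Wiberg's kind, in the IAO basis and the charges are IAO charges.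

Take the pair C2-C7 and N9-C8: the point at 27% of the stretch of the path in which the bonds change has an electronic energy at B3LYP-D3(BJ)/def2-SVP in the gas phase of 18.5 kcal/mol above the complex of the two partners, with 2.14 Å for C2-C7 (bond order 0.35), 2.53 Å for N9-C8 (0.18).

Where does the transition state lie? 27% of the stretch of the path in which the bonds change lies before the transition state. Early or late is judged here by the bond orders: on average the two forming bonds have come 25% of their way at the transition state (early under 40%, late over 60%), which makes it early; the place on the way, in per cent of the stretch, is a second measure.

How high does the transition state stand? The calculation gives a barrier of 18.5 kcal/mol above the complex of the two partners, in electronic energy at B3LYP-D3(BJ)/def2-SVP in the gas phase. Beside it stands a barrier of 21.3 kcal/mol above the complex of the two partners, in electronic energy at ωB97M-V/def2-TZVP//B3LYP-D3(BJ)/def2-SVP in the gas phase.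

Which of C2-C7 and N9-C8 has come further at the transition state? C2-C7 is further along than N9-C8 at the transition state.

Do the two bonds change together or one after the other? Along the path N9-C8 lags behind C2-C7. Put in numbers, C2-C7 is half changed at 36% of the stretch of the path in which the bonds change, and N9-C8 is half changed at 64% of that stretch. The path runs in one stage.

Now come back to C2-C7 and N9-C8 once more: the point at 98% of the stretch of the path in which the bonds change has an electronic energy at B3LYP-D3(BJ)/def2-SVP in the gas phase of 31.8 kcal/mol below the complex of the two partners, with 1.51 Å for C2-C7 (bond order 1.00), 1.57 Å for N9-C8 (0.97). The path goes on beyond the point at 98% of that stretch: the energy there is still 15.9 kcal/mol above the minimum at the product end of the path. The calculation finds a reaction energy that comes to -47.7 kcal/mol between the minima at the two ends of the path, in electronic energy at B3LYP-D3(BJ)/def2-SVP in the gas phase.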